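Begin with the ring of atoms in which the bonds change, and to find it, read the step as drawn: `CO[C:4]([CH:9]=[CH2:2])=[CH2:3].O=C1C[C:8](=[CH2:1])C(=O)O1>>CO[C:4]1=[CH:9][CH2:2][C@@:8]2(CC(=O)OC2=O)[CH2:1][CH2:3]1`. The step drawn here, read from left to right, is a Diels-Alder reaction. What do you see on the left? The open-chain partner is a run of four carbons, C3, C4, C9 and C2, with double bonds at C4-C3 and C2-C9, and C4 bears the methoxy group. The other partner has a five-membered ring with two carbonyl groups, and its ring atom C8 carries a double bond out to the methylene end C1. Which bonds must change? C2-C8 forms and C3-C1 forms, C2-C9, C4-C3 and C8-C1 each drop to a single bond, and C9-C4 rises to a double bond. At the saddle point the reacting atoms C2, C9, C4, C3, C1 and C8 form a ring of six atoms, and the shape is exo.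

Where does that geometry come from? The saddle point and the minima on both sides were optimised at B3LYP-D3(BJ)/def2-SVP in the gas phase, and each other level in this case is a single point on those geometries. That leaves you two open questions. How high does the barrier come out, and how much does the number differ from level to level?

What follows is electronic energy at B3LYP-D3(BJ)/def2-SVP in the gas phase wherever nothing else is named, with each barrier counted from the separated molecules. For the climb to this saddle point, the calculation finds a barrier of 8.8 kcal/mol in electronic energy above the separated molecules at B3LYP-D3(BJ)/def2-SVP in the gas phase. Across the whole step, you have a reaction energy in electronic energy between the separate, relaxed molecules of the two sides at B3LYP-D3(BJ)/def2-SVP in the gas phase that comes to -47.3 kcal/mol.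

Now change the basis set alone. That single point brings a barrier of 7.7 kcal/mol in electronic energy above the separated molecules at B3LYP-D3(BJ)/6-31G(d)//B3LYP-D3(BJ)/def2-SVP in the gas phase. For the whole step, you get a reaction energy in electronic energy between the separate, relaxed molecules of the two sides at B3LYP-D3(BJ)/6-31G(d)//B3LYP-D3(BJ)/def2-SVP in the gas phase that comes to -47.2 kcal/mol. What is the shift? Set against B3LYP-D3(BJ)/def2-SVP, B3LYP-D3(BJ)/6-31G(d)//B3LYP-D3(BJ)/def2-SVP lowers the barrier, counted from the separated molecules, by 1.1 kcal/mol, both in electronic energy in the gas phase.

Next, take a level that differs in both functional and basis set. Here you meet a barrier of 15.7 kcal/mol in electronic energy above the separated molecules at M06-2X/def2-TZVP//B3LYP-D3(BJ)/def2-SVP in the gas phase. Over the whole step there is a reaction energy in electronic energy between the separate, relaxed molecules of the two sides at M06-2X/def2-TZVP//B3LYP-D3(BJ)/def2-SVP in the gas phase that comes to -46.5 kcal/mol. And the shift? Set against B3LYP-D3(BJ)/def2-SVP, M06-2X/def2-TZVP//B3LYP-D3(BJ)/def2-SVP raises the barrier, counted from the separated molecules, by 6.9 kcal/mol, both in electronic energy in the gas phase.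

The remaining level also differs in both functional and basis set. With it you find a barrier of 16.6 kcal/mol in electronic energy above the separated molecules at ωB97M-V/def2-TZVP//B3LYP-D3(BJ)/def2-SVP in the gas phase. Across the step stands a reaction energy in electronic energy between the separate, relaxed molecules of the two sides at ωB97M-V/def2-TZVP//B3LYP-D3(BJ)/def2-SVP in the gas phase that comes to -48.5 kcal/mol. How large is the shift this time? Set against B3LYP-D3(BJ)/def2-SVP, ωB97M-V/def2-TZVP//B3LYP-D3(BJ)/def2-SVP raises the barrier, counted from the separated molecules, by 7.8 kcal/mol, both in electronic energy in the gas phase.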